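Which bonds form and which break? The first reaction, as drawn: `CC(O[CH:5]=[O:11])C(N)=O.[H][H]>>CC(O[CH2:5][OH:11])C(N)=O`. C5-Ha forms and O11-Hb forms. Hb-Ha breaks. C5-O11 drops to a single bond. The second reaction, as drawn: `CC(=O)[C:2](N)=[O:7].C[O:10][CH3:1]>>CC(=O)[C:2](N)([O:7][CH3:1])[O:10]C`. O10-C2 forms and C1-O7 forms. C1-O10 breaks. C2-O7 drops to a single bond. Tally for my later self: in each drawing two bonds form, one breaks, and one carbon-oxygen double bond ends up single.

Now the molecules, one at a time, beginning with the first reaction. `CC(O[CH:5]=[O:11])C(N)=O` is a formate ester. One carbon in it carries a methyl group, a primary amide group and the ester oxygen, and that oxygen is joined to C5. C5 bears one hydrogen and is double-bonded to O11. The other molecule, `[H][H]`, is molecular hydrogen: Hb and Ha joined to each other and to nothing else. In the product `CC(O[CH2:5][OH:11])C(N)=O`, C5 carries its original hydrogen, Ha, the oxygen that came from the ester, and O11. O11 carries Hb, so there is now a hydroxyl group on C5. Each atom of the old double bond has picked up one hydrogen. What was a formyl carbon is now a carbon with two hydrogens, standing between two oxygen atoms. The methyl group and the amide group stand unchanged in the drawing, and neither holds a labelled atom.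

On to the second reaction. `CC(=O)[C:2](N)=[O:7]` has two carbonyl groups on neighbouring carbons: an acetyl group, and next to it the amide carbon C2, which bears an amino group and is double-bonded to O7. `C[O:10][CH3:1]` is dimethyl ether: O10 with two methyl groups, one of which is C1. In the product `[CH3:1][O:7][C:2](N)([O:10]C)C(C)=O`, C2 has four single bonds, to the amino group, to the acetyl carbon, to O7 and to O10. O7 now bears C1, and O10 keeps its other methyl group, so C2 carries two methoxy groups. The ether has come apart, and its two pieces sit on the two atoms of the old double bond: the methoxy piece on C2, the methyl piece on O7. The acetyl group stands untouched, and the amide carbonyl is gone.

Side by side, the drawings share a plan. In each, a single bond of the incoming molecule breaks, and its two ends go onto the carbon and the oxygen of a carbonyl group. The ends are what differ: two hydrogen atoms in the first reaction, a methyl carbon and a methoxy oxygen in the second. The carbonyl carbons differ too. The one in the first reaction starts with a hydrogen and an ester oxygen on it and finishes with two hydrogens. The one in the second starts with nitrogen and carbon on it and finishes with no hydrogen at all. Both carbonyl compounds carry a primary amide group: in the first reaction it stands by unchanged, in the second its carbonyl is the one that reacts.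

At the transition state of the first reaction the reacting atoms form a ring of four atoms: C5, O11, Hb and Ha. At the transition state of the second reaction they also form a ring of four atoms: C2, O7, C1 and O10.

With both drawings in view, one or more of the bonds that form or break in the first reaction end at a hydrogen atom, in the second reaction none does; both start from two molecules and end as one; the two are paired because their electronic barriers lie within 5.0 kcal/mol, their heavy atoms within three, they share no molecule and are not of one class. The new bonds to hydrogen in the formate drawing sit at C5 and O11.

Each barrier is counted from the separated molecules; all stand at ωB97M-V/def2-TZVP on geometries from B3LYP-D3(BJ)/def2-SVP in the gas phase. Temperature 298.15 K; zero-point and thermal terms from a frequency calculation at B3LYP-D3(BJ)/def2-SVP. For the first reaction, in kcal/mol: 69.6 in electronic energy, 71.5 with zero-point energy, 69.7 as an enthalpy, 78.5 as a free energy (harmonic, 1 atm), 76.6 as a free energy (low modes after Grimme, 1 M). The barrier of the second reaction, kind by kind, in kcal/mol: 73.0 (electronic energy), 72.6 (with zero-point energy), 72.3 (enthalpy), 84.3 (free energy, harmonic, 1 atm), 82.7 (free energy, low modes after Grimme, 1 M). Moving the standard state from 1 atm to 1 M lowers both free-energy barriers by 1.9 kcal/mol at 298.15 K (RT ln 24.46): in each reaction two molecules become one saddle point. Apart from the standard state, the last step moves the first reaction's barrier by about 0.0 and the second's by about +0.4 kcal/mol: the low modes' treatment after Grimme. In electronic energy the second reaction's barrier is the higher by 3.4 kcal/mol, in free energy (low modes after Grimme, 1 M) by 6.1 kcal/mol: the gap has grown by 2.7 kcal/mol. Zero-point energy gives +2.3, the step to enthalpy -1.5, the step to free energy -3.2 and the last step -0.3 kcal/mol to the first reaction's barrier less the second's; a plus raises the first reaction's barrier against the second's. The largest of the four parts is that of the step to free energy; in 42 of every 100 pairs of this kind (a hydrogen at the changing bonds in one reaction alone; both from two molecules to one) chosen as this one is, computed alike, in which one step leads at all, the same step leads; the parts of the step to free energy and of zero-point energy have opposite signs. From enthalpy to free energy (harmonic, 1 atm) the second reaction's barrier shifts by +12.0 and the first reaction's by +8.8 kcal/mol; 3.2 kcal/mol lies between the two steps, and the higher one is the second reaction's. The first reaction's step from enthalpy to free energy (harmonic, 1 atm), +8.8 kcal/mol, by its parts: +8.3 from translation, +0.9 from rotation, -0.4 kcal/mol from vibrations. The second reaction: translation +10.8, rotation +5.4, vibrations -4.2 kcal/mol: together the step of +12.0 kcal/mol from enthalpy to free energy (harmonic, 1 atm). The gap between the two steps comes from the motion of whole molecules (translation and rotation), 7.0 kcal/mol; 3.8 kcal/mol of it is taken back by the vibrations; in 82 of 100 pairs of this kind in which this step leads the larger of the two differences comes from the motion of whole molecules. In 67 of 100 pairs of this kind the zero-point step is the lower where a hydrogen is among the atoms whose bonds form or break; in this pair it is the other way round; here every pair of the kind is counted, whichever step leads, and only the two zero-point steps are compared.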